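Let us begin with the frontier orbital energies of the two molecules in front of you. Partner A is `O=[C:6]=[C:7](F)F`, which bears C6 and C7, and partner B is `FC(F)(F)[C:1]#[C:5]C1CCC1`, which bears C1 and C5. The calculation places the HOMO of partner A at -6.6 eV at B3LYP-D3(BJ)/def2-SVP and the LUMO of partner A at -2.8 eV at B3LYP-D3(BJ)/def2-SVP. Beside these you have the HOMO of partner B at -7.9 eV at B3LYP-D3(BJ)/def2-SVP and the LUMO of partner B at -0.1 eV at B3LYP-D3(BJ)/def2-SVP. Which filled orbital and which empty orbital lie closer to each other? The gap from the HOMO of partner B to the LUMO of partner A at B3LYP-D3(BJ)/def2-SVP, 5.2 eV, is smaller than the gap from the HOMO of partner A to the LUMO of partner B at B3LYP-D3(BJ)/def2-SVP, 6.5 eV.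

Now look at the reaction as drawn: `O=[C:6]=[C:7](F)F.FC(F)(F)[C:1]#[C:5]C1CCC1>>O=[C:6]1[C:7](F)(F)[C:5](C2CCC2)=[C:1]1C(F)(F)F`. The step drawn here, read from left to right, is a [2+2] cycloaddition of a ketene with an alkyne to a cyclobutenone.

What has to happen? Two bonds form, C7-C5 and C6-C1. C7-C6, drawn double, drops to a single bond. C1-C5 is drawn triple on the left and double on the right. Which groups sit on these atoms? C6 carries the oxygen and C7 carries two fluorine atoms. The trifluoromethyl group stands on C1 and the cyclobutyl group on C5. The carbonyl carbon C6 therefore ends up bonded to the carbon with the trifluoromethyl group, and the fluorinated C7 to the carbon with the cyclobutyl group. That leaves you with some open questions. Do both new bonds grow at one pace? Is there an intermediate on the way? How high is the climb?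

Go to the transition state, which has 2.86 Å for C7-C5 and 2.00 Å for C6-C1 at the transition state. How far has each bond come? For this, the charges are IAO charges and the bond orders are of Wiberg's kind, in the IAO basis, at B3LYP-D3(BJ)/def2-SVP. At the saddle point you find a bond order of 0.07 for C7-C5 at the transition state and a bond order of 0.31 for C6-C1. The two drawn multiple bonds stand at a bond order of 1.48 for C7-C6 and a bond order of 2.41 for C1-C5. C7-C5 has made 8% of its change in bond order, and C6-C1 has made 31% of its change in bond order. Which bond is in front, then? Along the path C7-C5 lags behind C6-C1. And is there an intermediate? The path runs in two stages through a single transition state, with no minimum between them. Where on the path does the saddle point lie? The saddle point is early, and the two forming bonds have made 19% of their change in bond order on average at the transition state. Which partner gives electrons on the way there? Partner B has given up 0.19 e of charge at the transition state.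

Now the energies: the level is ωB97M-V/def2-TZVP//B3LYP-D3(BJ)/def2-SVP in the gas phase, the energies are given in electronic energy and a barrier is counted from the separated molecules, unless something else is named. How high is the climb? The calculation gives a barrier of 7.3 kcal/mol above the separated molecules, in electronic energy at ωB97M-V/def2-TZVP//B3LYP-D3(BJ)/def2-SVP in the gas phase. And where does the step end? Computed for the whole step, you arrive at a reaction energy of -74.8 kcal/mol between the separate, relaxed molecules of the two sides, in electronic energy at ωB97M-V/def2-TZVP//B3LYP-D3(BJ)/def2-SVP in the gas phase.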